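`[Pd+:3]<-1(<-[P:4](C(C)C)(CC[P:6]1(C(C)C)C(C)C)C(C)C)[CH2:1][CH2:5]c1c(C)c2c(N)c(C(=O)N[C@@H](c3ccccn3)C)sc2nc1C`

The organic partner sits on palladium through C1. I look at the chain first. C1 is a methylene carbon on Pd3, and its neighbour C5 holds H5 and a fused ring system. That system is a pyridine ring joined to a thiophene ring. Methyl groups flank the attachment point on the pyridine ring. The thiophene ring carries an amino group and an amide. The amide nitrogen leads to a stereocentre with a methyl group and a second pyridine ring. I write the step down.

`[Pd+:3]<-1(<-[P:4](C(C)C)(CC[P:6]1(C(C)C)C(C)C)C(C)C)[CH2:1][CH2:5]c1c(C)c2c(N)c(C(=O)N[C@@H](c3ccccn3)C)sc2nc1C>>[PdH+:3]<-1<-2(<-[P:6](CC[P:4]1(C(C)C)C(C)C)(C(C)C)C(C)C)<-[CH:5](c1c(C)c3c(c(sc3nc1C)C(=O)N[C@@H](c1ccccn1)C)N)=[CH2:1]2`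

I name it first. What happens here is the loss of a beta hydrogen from a cationic palladium alkyl to the metal. What else sits on the metal? The ligands on Pd3 at the start include bis(diisopropylphosphino)ethane. I find P4 and P6 in that chelate, joined by an ethane bridge, with isopropyl groups on each phosphorus. I need numbers for the shape. The energies and coordinates were taken from a neural network potential, OrbMol v2. I note the charge as well. The whole carries a single positive charge in all, with no counterion. Now the atoms that move. By the drawing, Pd3-H5 forms, and C5-H5 breaks; C5 joins Pd3 as part of the bound alkene. The end drawing keeps C1-C5 as the alkene, with the fused rings still on C5.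

Some things stay open for me. Is the metal already in touch with the hydrogen before the step begins? The drawing omits it, but at the start H5 and C5 are already held by Pd3, an agostic contact. And which atoms face each other across the metal? At the start C1 stands across Pd3 from P4, at the end the former H5 from P6, and no rearranged form was examined.

I walk the shape now, starting with the hydrogen. How far does it stray from C5, and when does it arrive on Pd3? In the first minimum C5-H5 is 1.17 Å, at the saddle point 1.73 Å. At the transition state Pd3-H5 is 1.59 Å, in the second minimum 1.57 Å. What does the carbon chain do meanwhile? Pd3-C5 is 2.36 Å in the first minimum and 2.30 Å at the transition state. C1-C5 moves from 1.50 Å in the first minimum to 1.41 Å in the transition structure and to 1.37 Å in the second minimum. At the transition state Pd3-C1 is 2.17 Å; it is 2.03 Å in the first minimum and 2.31 Å in the second minimum. And the chelate? In the first minimum Pd3-P6 is 2.25 Å, at the transition state 2.33 Å, in the second minimum 2.37 Å. At the transition state Pd3-P4 is 2.29 Å; it is 2.36 Å in the first minimum and 2.25 Å in the second minimum. At the saddle point the angle C1-Pd3-P6 comes to 100°; it is 99° in the first minimum and 93° in the second minimum.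

Now I turn to the energies. OrbMol v2 aims to copy ωB97M-V/def2-TZVPD; a small network trained at this level on like steps corrected its electronic energies. Electronic energies contain no zero-point energy, and a hydrogen moves in this step. The zero is the starting form, in gas-phase electronic energy. The path crosses a saddle point 7.2 kcal/mol above the start. The path was followed from one starting conformer. Counted from the start, the final form is 4.2 kcal/mol higher. How firm is the new form against return? In one direction, forward or back, the barrier is near the error of the method.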